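From `CC(C)(C)[C:9]#[N+:4][CH-:3]/[C:8](C)=[N:7]/C>>CC(C)(C)[c:9]1[n:7](C)[c:8](C)[cH:3][n:4]1`, the bond to make is C9-N7, and no bond is drawn as breaking. As drawn, from left to right, this step is a ring closure of a C-imidoyl nitrile ylide to an imidazole.

Left side: an open chain, neutral overall, with two formal charges. C9 carries a tert-butyl group and is triple-bonded to N4, which has the formal plus. N4 is bonded to C3, which has the formal minus and one hydrogen. C3 is singly bonded to C8, and C8 carries a methyl group and a double bond to N7. N7 carries the other methyl group. Five atoms in a row, then: C9, N4, C3, C8, N7.

Right side: the imidazole, one neutral molecule with no formal charges, its five-membered ring closed between the two ends of that row. In the Kekulé drawing of the ring, C9-N4, triple on the left, is a double bond. C3-C8 rises to a double bond, and C8-N7 drops to a single bond. N7 has three single bonds to carbon: to C9, to C8 and to its methyl group. N4 has two ring neighbours and no substituent.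

Each reaction energy is taken between the reactant and the product, each at its lowest located minimum; the geometries come from B3LYP-D3(BJ)/def2-SVP and stay the same at both levels; the energies are electronic, in the gas phase. For this step the calculation gives a reaction energy of -57.6 kcal/mol at B3LYP-D3(BJ)/def2-SVP and of -63.8 kcal/mol at ωB97M-V/def2-TZVP: a shift of -6.2 kcal/mol. Over 43 counted steps of this class, shifts run from -7.4 kcal/mol to -6.0 kcal/mol in eight cases of ten, with a median of -6.6 kcal/mol; among those counted, this step lies inside that span. For a further step in this class, take 6.6 kcal/mol off the value at B3LYP-D3(BJ)/def2-SVP, and the result estimates its reaction energy at ωB97M-V/def2-TZVP, allowing 0.8 kcal/mol, as far as that span reaches from the median; that margin is on the change of level alone. On this step: -57.6 kcal/mol less 6.6 kcal/mol gives -64.2 kcal/mol; the calculation at ωB97M-V/def2-TZVP has -63.8 kcal/mol; the difference, 0.4 kcal/mol, is inside the margin.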